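Note to self on what "the barrier" means when one saddle point gets quoted as several numbers. The bonds to make and break in `CC(C)[C:3](C(C)C)([SiH3:7])[C:2]#[N:1]>>CC(C)[C:3](C(C)C)=[C:2]=[N:1][SiH3:7]`: Si7-N1 forms and Si7-C3 breaks. On the left, C3 carries two isopropyl groups, the silyl group and the cyano group. On the right, it keeps the isopropyl groups and is doubly bonded to C2. Between the two drawings, C3-C2 rises to a double bond, and C2-N1 goes from triple to double as drawn. As drawn, from left to right, this step is a 1,3 shift of silicon from carbon to nitrogen in alpha-silyl nitriles.

How high is the saddle point on this path? Counted from where? How far does that number move on the same geometries when the level changes, and when a continuum solvent enters?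

The level is ωB97M-V/def2-TZVP//B3LYP-D3(BJ)/def2-SVP in the gas phase, the energies are given in electronic energy and a barrier is counted from the reactant at its lowest located minimum, unless something else is named. For this step the calculation finds a barrier that comes to 49.0 kcal/mol in electronic energy above the reactant at its lowest located minimum at ωB97M-V/def2-TZVP//B3LYP-D3(BJ)/def2-SVP in the gas phase. The minimum at the reactant end of the path is a starting point of its own, and counting from there yields a barrier that comes to 49.0 kcal/mol in electronic energy above the minimum at the reactant end of the path at ωB97M-V/def2-TZVP//B3LYP-D3(BJ)/def2-SVP in the gas phase.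

Now keep the geometries and swap the level. On the geometries optimised at B3LYP-D3(BJ)/def2-SVP, the saddle point's and those of the minima on both sides, the barrier in electronic energy above the reactant at its lowest located minimum in the gas phase comes to 50.4 kcal/mol at B3LYP-D3(BJ)/def2-SVP, 50.3 kcal/mol at M06-2X/6-31G(d), 47.4 kcal/mol at M06-2X/def2-TZVP, 45.8 kcal/mol at PBE0-D3(BJ)/def2-TZVP and 49.0 kcal/mol at ωB97M-V/def2-TZVP. How does each one sit against the level of the geometries? With B3LYP-D3(BJ)/def2-SVP as the reference, M06-2X/6-31G(d)//B3LYP-D3(BJ)/def2-SVP moves the barrier, counted from the reactant at its lowest located minimum, by no more than 0.1 kcal/mol, in electronic energy in the gas phase: the two values count as about the same. Next, with B3LYP-D3(BJ)/def2-SVP as the reference, M06-2X/def2-TZVP//B3LYP-D3(BJ)/def2-SVP gives a barrier, counted from the reactant at its lowest located minimum, that is 3.0 kcal/mol lower, in electronic energy in the gas phase. Last of the three, with B3LYP-D3(BJ)/def2-SVP as the reference, PBE0-D3(BJ)/def2-TZVP//B3LYP-D3(BJ)/def2-SVP gives a barrier, counted from the reactant at its lowest located minimum, that is 4.6 kcal/mol lower, in electronic energy in the gas phase.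

Does a continuum solvent move the barrier? There are two solvents here, each with two continuum models. Going from the gas phase to a conductor-like polarizable continuum model of acetonitrile at B3LYP-D3(BJ)/def2-SVP, in electronic energy, raises the barrier, counted from the reactant at its lowest located minimum, by 1.3 kcal/mol. For the same solvent, going from the gas phase to the SMD (solvation model based on density) continuum model of acetonitrile at B3LYP-D3(BJ)/def2-SVP, in electronic energy, moves the barrier, counted from the reactant at its lowest located minimum, by 0.9 kcal/mol: the two values count as about the same. Then the other solvent: going from the gas phase to a conductor-like polarizable continuum model of toluene at B3LYP-D3(BJ)/def2-SVP, in electronic energy, moves the barrier, counted from the reactant at its lowest located minimum, by 0.7 kcal/mol: the two values count as about the same. And with its second model, going from the gas phase to the SMD (solvation model based on density) continuum model of toluene at B3LYP-D3(BJ)/def2-SVP, in electronic energy, moves the barrier, counted from the reactant at its lowest located minimum, by 0.1 kcal/mol: the two values count as about the same.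

Where does the step lead, once silicon sits on N1? The step has a reaction energy of 6.9 kcal/mol in electronic energy between the minima at the two ends of the path at ωB97M-V/def2-TZVP//B3LYP-D3(BJ)/def2-SVP in the gas phase. The path shows a reaction energy of 4.2 kcal/mol in electronic energy between the minima at the two ends of the path at B3LYP-D3(BJ)/def2-SVP in the gas phase.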